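`[CH:1]#[N+:6][S-:7].C[C:5](c1ncco1)=[O:2]>>C[C@:5]1(c2ncco2)[S:7][N:6]=[CH:1][O:2]1`

`FC(F)(F)[C:1]#[N+:6][S-:7].C[C:5](c1ncco1)=[O:2]>>C[C@:5]1(c2ncco2)[S:7][N:6]=[C:1](C(F)(F)F)[O:2]1`

Read from left to right, both reactions drawn here are of one class: each is a 1,3-dipolar cycloaddition of a nitrile sulfide to a carbonyl group.

The two drawings differ at a single position: C1 carries a hydrogen atom in the hydrogen member and a trifluoromethyl group in the trifluoromethyl member. C1 is the carbon end of the nitrile sulfide, an open chain of three atoms, C1, N6 and S7, with a triple bond between C1 and N6, a formal positive charge on N6 and a formal negative charge on S7. The partner is the same ketone in both members. Its carbonyl carbon C5 is doubly bonded to O2 and bears a methyl group and an oxazole ring, attached through the ring carbon that lies between the ring nitrogen and the ring oxygen.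

In both members two bonds form, C1-O2 and S7-C5, and no bond is drawn as breaking. O2-C5 drops to a single bond, and C1-N6, triple in the nitrile sulfide, is drawn double in the product. The varied group therefore stands directly on a reacting atom: C1 is one of the two carbons that receive a new bond. Each product is a neutral five-membered ring of O2, C1, N6, S7 and C5. In that ring, C5 is a stereocentre bearing the methyl group and the intact oxazole ring, and C1 retains the hydrogen atom or the trifluoromethyl group.

The numbers compared are electronic energies in the gas phase; either member's barrier starts from the separated molecules; no structure is optimised anew for either level: the geometries are those of B3LYP-D3(BJ)/def2-SVP; two barriers that lie 1.0 kcal/mol or less apart count as too close to call.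

At M06-2X/def2-TZVP the calculation gives 8.7 kcal/mol for the hydrogen member and 6.5 kcal/mol for the trifluoromethyl member; the trifluoromethyl member's is the lower by 2.2 kcal/mol.

At ωB97M-V/def2-TZVP the barrier is 7.1 kcal/mol for the hydrogen member and 4.7 kcal/mol for the trifluoromethyl member: the two lie 2.4 kcal/mol apart, and the trifluoromethyl member has the lower barrier.

The hydrogen member's barrier moves by -1.6 kcal/mol from M06-2X/def2-TZVP to ωB97M-V/def2-TZVP, the trifluoromethyl member's by -1.8 kcal/mol: the gap (the trifluoromethyl member's barrier less the hydrogen member's) goes from -2.2 kcal/mol to -2.4 kcal/mol and so moves by 0.2 kcal/mol.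

Among 31 counted pairs that 31 reactions of the class form, the same change of level moves a barrier by 1.9 kcal/mol in the median and a pair's gap by 0.4 kcal/mol, sizes without sign; eight of ten gaps move by 0.6 kcal/mol or less; among the 25 pairs with a called gap at M06-2X/def2-TZVP the order is the same at ωB97M-V/def2-TZVP for 25, the other way round for none and too close to call for none; this pair is one of those counted.

For a further pair of this class, the gap at ωB97M-V/def2-TZVP is estimated as the gap at M06-2X/def2-TZVP, plus or minus 0.6 kcal/mol in eight cases of ten; against a gap's 0.4 kcal/mol, a barrier's own median move is 1.9 kcal/mol: twice as much or more; the 0.6 kcal/mol comes from the spread of the gaps' moves and holds nothing of the error of either level.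

With 0.2 kcal/mol, the move of this pair's gap lies within the 0.6 kcal/mol that eight of ten keep; and the order stands: the lower barrier is the trifluoromethyl member's at M06-2X/def2-TZVP and at ωB97M-V/def2-TZVP.

How often such an estimate holds was counted on some computed cases of the class; for further cases it may hold less often.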